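`c1n[cH:1][n:9][n:3][cH:4]1.c1cncc([C:6]#[CH:8])c1`

Two bonds to make, C4-C6 and C1-C8, and two to break, C4-N3 and N9-C1, in this step: `c1n[cH:1][n:9][n:3][cH:4]1.c1cncc([C:6]#[CH:8])c1>>c1cncc(-[c:6]2[cH:4]cn[cH:1][cH:8]2)c1.[N:3]#[N:9]`. The ring of `c1[cH:4][n:3][n:9][cH:1]n1` has six members, three of them nitrogen. Two of those nitrogens, N3 and N9, are neighbours. N3 is bonded to C4 and N9 to C1, and those are the two ring bonds that break. C1 and C4 are opposite each other in the ring as drawn, and they are the two carbons that take up the new partner. That partner, `[CH:8]#[C:6]c1cccnc1`, brings the triple bond between C6 and C8, with a pyridine ring on C6 and a hydrogen on C8. With C4-C6 and C1-C8 made and C4-N3 and N9-C1 gone, N3 and N9 are attached to each other alone and leave as `N#N`. What stays behind is the new ring of `c1cncc(-c2ccncc2)c1`.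

Open questions for these notes. Does the path stop anywhere between the two ends? How high is the saddle point, and above what is that height counted? What happens to the number under other levels of theory?

The step drawn here, read from left to right, is a Diels-Alder reaction of a triazine or pyridazine with an alkyne in which dinitrogen leaves in the same kinetic step. From the saddle point the path followed at this level leads down to the aromatic ring and dinitrogen and passes the bicyclic adduct's geometry without stopping at a minimum.

What remains is the height of the saddle point, and that height can be quoted as several numbers. As the convention for these notes, energies are given in electronic energy at ωB97M-V/def2-TZVP//B3LYP-D3(BJ)/def2-SVP in the gas phase and a barrier is counted from the separated molecules, unless something else is named. For the saddle point the calculation gives a 24.0 kcal/mol barrier in electronic energy above the separated molecules at ωB97M-V/def2-TZVP//B3LYP-D3(BJ)/def2-SVP in the gas phase.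

Where does the count begin? The two partners also form a complex, the minimum at the reactant end of this path, and that makes a second zero. Taken from that minimum, the same saddle point carries a 28.4 kcal/mol barrier in electronic energy above the complex of the two partners at ωB97M-V/def2-TZVP//B3LYP-D3(BJ)/def2-SVP in the gas phase. For the two zeros themselves, counted from the complex of the two partners the barrier in electronic energy at B3LYP-D3(BJ)/def2-SVP in the gas phase is 6.5 kcal/mol higher than counted from the separated molecules. One caution: in a basis of this size each partner borrows the other's basis functions once the two are close, which lowers the complex and the transition state by a few kcal/mol against the separated molecules (basis-set superposition).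

Next comes the level of theory, with the geometries held fixed. Side by side, one set of structures, the saddle point and the minima on both sides as optimised at B3LYP-D3(BJ)/def2-SVP, gives a barrier in electronic energy above the separated molecules in the gas phase of 20.2 kcal/mol at B3LYP-D3(BJ)/def2-SVP, 22.8 kcal/mol at B3LYP-D3(BJ)/def2-TZVP, 22.5 kcal/mol at M06-2X/6-311+G(d,p), 18.8 kcal/mol at PBE0-D3(BJ)/def2-TZVP and 24.0 kcal/mol at ωB97M-V/def2-TZVP.

Three shifts are worth keeping for later. To begin with, set against B3LYP-D3(BJ)/def2-SVP, B3LYP-D3(BJ)/def2-TZVP//B3LYP-D3(BJ)/def2-SVP raises the barrier, counted from the separated molecules, by 2.6 kcal/mol; both barriers are in electronic energy in the gas phase. In the same way, set against B3LYP-D3(BJ)/def2-SVP, M06-2X/6-311+G(d,p)//B3LYP-D3(BJ)/def2-SVP raises the barrier, counted from the separated molecules, by 2.3 kcal/mol; both barriers are in electronic energy in the gas phase. And for the third, set against B3LYP-D3(BJ)/def2-SVP, PBE0-D3(BJ)/def2-TZVP//B3LYP-D3(BJ)/def2-SVP lowers the barrier, counted from the separated molecules, by 1.4 kcal/mol; both barriers are in electronic energy in the gas phase.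

Where does the step lead? The path ends with a reaction energy of -95.1 kcal/mol in electronic energy between the minima at the two ends of the path at B3LYP-D3(BJ)/def2-SVP in the gas phase. The same two minima give a reaction energy of -98.7 kcal/mol in electronic energy between the minima at the two ends of the path at ωB97M-V/def2-TZVP//B3LYP-D3(BJ)/def2-SVP in the gas phase.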